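What sits at the reacting atoms of `[H]/N=C(\C#N)[NH:4][CH2:1][CH3:7]>>[H]/N=C(\C#N)[NH+:4]=[CH-:1].[CH4:7]`? N4 carries one hydrogen and links an ethyl group, through its methylene carbon C1, to a carbon that bears a cyano group and an imine nitrogen with its own hydrogen. C1 holds H1, one further hydrogen and the methyl carbon C7.

A class here gathers steps in which the same bonds change; in this step a carbon-hydrogen bond forms, a carbon-carbon bond breaks, a carbon-hydrogen bond breaks and a carbon-nitrogen single bond becomes a double bond; its fellow members are steps that start from one molecule, from two public data sets, recomputed here. In the steps of one class the same bonds change and the same ones share an atom; the members have at most 10 non-hydrogen atoms.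

How many molecules stand on each side of the drawing? One open-chain molecule stands on the left, and two separate molecules stand on the right.

Which bonds break, and which one forms? C1-H1 breaks and C7-C1 breaks, while C7-H1 forms in the same step. H1 and C7, each bound to C1 in the reactant, are bonded to each other in the product `[CH4:7]`, which is methane. At the saddle point C1, H1 and C7 make up a ring of three atoms, and N4 lies outside it.

What is new in the other product, `[H]/N=C(\C#N)[NH+:4]=[CH-:1]`? C1-N4 rises to a double bond. N4 now bears a formal positive charge, and C1 bears a formal negative charge and one hydrogen.

The two barriers are taken from the minimum at the reactant end of the path; one level serves throughout, B3LYP-D3(BJ)/def2-SVP in the gas phase, for geometries and harmonic frequencies too; in this class one molecule passes through the saddle point. No vibration is ever at rest; what all of them keep at absolute zero is the zero-point energy, and its change enters the barrier.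

-5.5 kcal/mol: that is the correction of this step, whose barrier is 85.8 kcal/mol in electronic energy and 80.3 kcal/mol with zero-point energy. -5.0 kcal/mol is the median correction over 89 of the class's steps, and -5.6 kcal/mol to -4.2 kcal/mol holds four in five of them; the step told here lies inside that range.

The rule to carry over: electronic barrier less 5.0 kcal/mol gives the barrier with zero-point energy, within 0.8 kcal/mol for at least four in five counted steps. Applied here the rule yields 80.8 kcal/mol, the calculation 80.3 kcal/mol; that leaves 0.5 kcal/mol, which is inside the margin.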